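`CO[C:1]([O:7][C@H:4](c1ccccc1F)[CH:8]=[CH2:6])=[CH2:3]`

Six atoms make up the ring in which the bonds change at the saddle point, and that ring is a boat: C3, C1, O7, C4, C8 and C6. What can be read off the structures alone? In the reactant `[CH2:6]=[CH:8][C@H:4]([O:7][C:1](=[CH2:3])OC)c1ccccc1F`, C1 carries the methoxy group and a double bond to the methylene end C3. O7 links C1 to C4, and C4 bears the fluorinated benzene ring and C8, which has a double bond to the methylene end C6. In the product `CO[C:1](=[O:7])[CH2:3][CH2:6]/[CH:8]=[CH:4]\c1ccccc1F`, C3-C6 is the new bond and O7-C4 is lost. C1-O7 rises to a double bond, and C4-C8 rises to a double bond. C3-C1 drops to a single bond, and C8-C6 drops to a single bond.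

Two questions stay open. How high is this saddle point above the reactant, and how far does that number depend on the level? Each number needs its level beside it. The saddle point and the minima on both sides were optimised at B3LYP-D3(BJ)/def2-SVP, and each other level is a single point on those geometries. The level is B3LYP-D3(BJ)/def2-SVP in the gas phase and the energies are given in electronic energy, unless something else is named; a barrier is counted from the reactant at its lowest located minimum.

What does leaving the geometry's own level do to the barrier? Start with the two levels that carry the name of the same functional. Set against B3LYP-D3(BJ)/def2-SVP, B3LYP/6-31G(d)//B3LYP-D3(BJ)/def2-SVP moves the barrier, counted from the reactant at its lowest located minimum, by 0.0 kcal/mol, which counts as about the same, both in electronic energy in the gas phase (this shift includes the effect of dropping the dispersion correction). And what is the share of the dispersion term? At B3LYP-D3(BJ)/def2-SVP, in electronic energy, the D3(BJ) dispersion term lowers the barrier, counted from the reactant at its lowest located minimum, by 2.0 kcal/mol. Next comes another functional on the same basis set. Set against B3LYP-D3(BJ)/def2-SVP, PBE0-D3(BJ)/def2-SVP//B3LYP-D3(BJ)/def2-SVP raises the barrier, counted from the reactant at its lowest located minimum, by 3.0 kcal/mol, both in electronic energy in the gas phase. Two levels remain, and they share a basis set. Set against B3LYP-D3(BJ)/def2-SVP, M06-2X/def2-TZVP//B3LYP-D3(BJ)/def2-SVP raises the barrier, counted from the reactant at its lowest located minimum, by 6.9 kcal/mol, both in electronic energy in the gas phase. Last, set against B3LYP-D3(BJ)/def2-SVP, ωB97M-V/def2-TZVP//B3LYP-D3(BJ)/def2-SVP raises the barrier, counted from the reactant at its lowest located minimum, by 5.9 kcal/mol, both in electronic energy in the gas phase.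

So much for the differences; how high is the barrier itself? The starting value is a barrier in electronic energy above the reactant at its lowest located minimum at B3LYP-D3(BJ)/def2-SVP in the gas phase that comes to 23.4 kcal/mol. In the same order, the calculation then has a barrier in electronic energy above the reactant at its lowest located minimum at B3LYP/6-31G(d)//B3LYP-D3(BJ)/def2-SVP in the gas phase that comes to 23.3 kcal/mol. Beside it stands a barrier in electronic energy above the reactant at its lowest located minimum at B3LYP/def2-SVP//B3LYP-D3(BJ)/def2-SVP in the gas phase that comes to 25.4 kcal/mol. For the next level the count is a barrier in electronic energy above the reactant at its lowest located minimum at PBE0-D3(BJ)/def2-SVP//B3LYP-D3(BJ)/def2-SVP in the gas phase that comes to 26.4 kcal/mol. The two remaining levels give a barrier in electronic energy above the reactant at its lowest located minimum at M06-2X/def2-TZVP//B3LYP-D3(BJ)/def2-SVP in the gas phase that comes to 30.3 kcal/mol and a barrier in electronic energy above the reactant at its lowest located minimum at ωB97M-V/def2-TZVP//B3LYP-D3(BJ)/def2-SVP in the gas phase that comes to 29.3 kcal/mol.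

What of the far side of the saddle point, and what separates reactant and product at each level? The geometry's own level has a reaction energy in electronic energy between the separate, relaxed molecules of the two sides at B3LYP-D3(BJ)/def2-SVP in the gas phase that comes to -38.0 kcal/mol. The next two levels have a reaction energy in electronic energy between the separate, relaxed molecules of the two sides at B3LYP/6-31G(d)//B3LYP-D3(BJ)/def2-SVP in the gas phase that comes to -38.7 kcal/mol and a reaction energy in electronic energy between the separate, relaxed molecules of the two sides at B3LYP/def2-SVP//B3LYP-D3(BJ)/def2-SVP in the gas phase that comes to -36.9 kcal/mol. Then comes a reaction energy in electronic energy between the separate, relaxed molecules of the two sides at PBE0-D3(BJ)/def2-SVP//B3LYP-D3(BJ)/def2-SVP in the gas phase that comes to -39.4 kcal/mol. The two remaining levels close the account with a reaction energy in electronic energy between the separate, relaxed molecules of the two sides at M06-2X/def2-TZVP//B3LYP-D3(BJ)/def2-SVP in the gas phase that comes to -35.3 kcal/mol and a reaction energy in electronic energy between the separate, relaxed molecules of the two sides at ωB97M-V/def2-TZVP//B3LYP-D3(BJ)/def2-SVP in the gas phase that comes to -37.2 kcal/mol.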